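Two bonds have to be made and none is drawn as broken outright in `CS(=O)(=O)[N:5]=[N+:9]=[N-:6].CS(=O)(=O)/[CH:2]=[CH:4]/C>>CS(=O)(=O)[N:5]1[N:9]=[N:6][C@@H:4](C)[C@@H:2]1S(C)(=O)=O`: N5-C2 and N6-C4 are the new bonds. C2-C4 drops to a single bond, and N5-N9 drops to a single bond. N5 carries a methanesulfonyl group in both the azide and the product, C2 carries the second such group, and C4 carries the methyl group. The product ring runs N5, N9, N6, C4, C2, which makes five atoms.

As drawn, from left to right, this step is a 1,3-dipolar cycloaddition of an azide to an alkene.

Before accepting any barrier for this step, a careful reader has to ask three things. Which kind of energy is meant, and counted from which starting point? What happens to the number when the starting point is moved? And what happens when the same structures are treated at other levels or placed in a continuum?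

Each number needs a stated footing. The setting, unless another is named: electronic energy, ωB97M-V/def2-TZVP//B3LYP-D3(BJ)/def2-SVP, the gas phase, with a barrier measured from the separated molecules. On that footing, the saddle point stands at a barrier that comes to 20.4 kcal/mol in electronic energy above the separated molecules at ωB97M-V/def2-TZVP//B3LYP-D3(BJ)/def2-SVP in the gas phase.

Are the separated molecules the only sensible place to begin? The two partners also form a complex, and the count can start from that minimum. Starting there, the calculation arrives at a barrier that comes to 29.6 kcal/mol in electronic energy above the complex of the two partners at ωB97M-V/def2-TZVP//B3LYP-D3(BJ)/def2-SVP in the gas phase.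

How far apart do the two zeros lie at the level of the geometries? Counted from the complex of the two partners the barrier in electronic energy at B3LYP-D3(BJ)/def2-SVP in the gas phase is 15.4 kcal/mol higher than counted from the separated molecules. The depth of the complex is no sharp number here: in a double-zeta basis close partners borrow each other's basis functions, and that lowers both the complex and the transition state by a few kcal/mol against the separated molecules.

Now return the zero to the separated molecules and keep every structure in place. What do the other levels report for the same saddle point?

With the saddle point and the minima on both sides kept as optimised at B3LYP-D3(BJ)/def2-SVP, the barrier in electronic energy above the separated molecules in the gas phase comes to 9.3 kcal/mol at B3LYP-D3(BJ)/def2-SVP, 16.8 kcal/mol at M06-2X/6-31G(d), 10.0 kcal/mol at PBE0-D3(BJ)/def2-SVP, 17.2 kcal/mol at ωB97X-D/6-311+G(d,p) and 20.4 kcal/mol at ωB97M-V/def2-TZVP.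

Each value still has to be compared with the level that made the geometry, one shift at a time. Going from B3LYP-D3(BJ)/def2-SVP to M06-2X/6-31G(d)//B3LYP-D3(BJ)/def2-SVP, in electronic energy in the gas phase, raises the barrier, counted from the separated molecules, by 7.5 kcal/mol. Next, going from B3LYP-D3(BJ)/def2-SVP to ωB97X-D/6-311+G(d,p)//B3LYP-D3(BJ)/def2-SVP, in electronic energy in the gas phase, raises the barrier, counted from the separated molecules, by 7.9 kcal/mol. The third comparison runs the same way: going from B3LYP-D3(BJ)/def2-SVP to PBE0-D3(BJ)/def2-SVP//B3LYP-D3(BJ)/def2-SVP, in electronic energy in the gas phase, moves the barrier, counted from the separated molecules, by 0.7 kcal/mol: the two values count as about the same.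

One question about the surroundings remains: what does a continuum do to the count? Two models of one solvent come up for inspection. Going from the gas phase to a conductor-like polarizable continuum model of toluene at B3LYP-D3(BJ)/def2-SVP, in electronic energy, raises the barrier, counted from the separated molecules, by 2.8 kcal/mol. Alongside it, going from the gas phase to the SMD (solvation model based on density) continuum model of toluene at B3LYP-D3(BJ)/def2-SVP, in electronic energy, raises the barrier, counted from the separated molecules, by 1.3 kcal/mol.

Then comes a second solvent, again with both models. Going from the gas phase to a conductor-like polarizable continuum model of acetonitrile at B3LYP-D3(BJ)/def2-SVP, in electronic energy, raises the barrier, counted from the separated molecules, by 5.1 kcal/mol. Alongside it, going from the gas phase to the SMD (solvation model based on density) continuum model of acetonitrile at B3LYP-D3(BJ)/def2-SVP, in electronic energy, raises the barrier, counted from the separated molecules, by 3.2 kcal/mol.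

Where does the step lead?

The path has a reaction energy of -19.1 kcal/mol in electronic energy between the minima at the two ends of the path at B3LYP-D3(BJ)/def2-SVP in the gas phase.

The step also shows a reaction energy of -21.5 kcal/mol in electronic energy between the minima at the two ends of the path at ωB97M-V/def2-TZVP//B3LYP-D3(BJ)/def2-SVP in the gas phase.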